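The bond that forms in `CC/[C:2]([CH-:5][N+:6]#[C:7]c1ccccc1)=[N:1]\C>>CC[c:2]1[cH:5][n:6][c:7](-c2ccccc2)[n:1]1C` is C7-N1, and none is drawn as breaking. Other bonds change their drawn order as well. C5-C2 rises to a double bond. C2-N1 drops to a single bond. C7-N6, drawn triple in the reactant, becomes a bond of the ring. The reactant carries a formal negative charge on C5 and a formal positive charge on N6, and the product carries no formal charges. In the product, N1 bears the methyl group, C2 the ethyl group and C7 the phenyl group. The product is a five-membered ring.

As drawn, from left to right, this step is a ring closure of a C-imidoyl nitrile ylide to an imidazole.

How high is the saddle point on the way to this ring? Does its height depend on the kind of energy quoted? And from which point is the height counted? A convention has to stand first: what follows is electronic energy at ωB97M-V/def2-TZVP on geometries from B3LYP-D3(BJ)/def2-SVP in the gas phase, with each barrier counted from the reactant at its lowest located minimum, wherever nothing else is named. The calculation places the saddle point at a 3.7 kcal/mol barrier above the reactant at its lowest located minimum, in electronic energy at ωB97M-V/def2-TZVP//B3LYP-D3(BJ)/def2-SVP in the gas phase.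

That figure belongs to a motionless nuclear frame. Zero-point energy is the vibrational energy that every molecule retains in its lowest vibrational state. With that term included, the saddle point stands at a 3.1 kcal/mol barrier above the reactant at its lowest located minimum, in electronic energy with zero-point energy at ωB97M-V/def2-TZVP//B3LYP-D3(BJ)/def2-SVP in the gas phase. The same step can be followed at the level of the geometries: going from electronic energy to electronic energy with zero-point energy at B3LYP-D3(BJ)/def2-SVP in the gas phase moves the barrier, counted from the reactant at its lowest located minimum, by 0.6 kcal/mol: the two values count as about the same.

What happens on the next scale? Enthalpy places the saddle point at a 2.8 kcal/mol barrier above the reactant at its lowest located minimum, in enthalpy at ωB97M-V/def2-TZVP//B3LYP-D3(BJ)/def2-SVP in the gas phase. Once more the geometry level offers a second view: going from electronic energy to enthalpy at B3LYP-D3(BJ)/def2-SVP in the gas phase moves the barrier, counted from the reactant at its lowest located minimum, by 0.9 kcal/mol: the two values count as about the same.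

And in free energy? Here the saddle point comes at a 3.6 kcal/mol barrier above the reactant at its lowest located minimum, in free energy (harmonic, 1 atm) at ωB97M-V/def2-TZVP//B3LYP-D3(BJ)/def2-SVP in the gas phase. At the level of the geometries, going from electronic energy to free energy (harmonic, 1 atm) at B3LYP-D3(BJ)/def2-SVP in the gas phase moves the barrier, counted from the reactant at its lowest located minimum, by 0.1 kcal/mol: the two values count as about the same.

Two choices remain within free energy. The treatment of the low modes is one of them, and it leads to a 3.5 kcal/mol barrier above the reactant at its lowest located minimum, in free energy (low modes after Grimme, 1 atm) at ωB97M-V/def2-TZVP//B3LYP-D3(BJ)/def2-SVP in the gas phase. The standard state is the other. Changing it gives a 3.6 kcal/mol barrier above the reactant at its lowest located minimum, in free energy (harmonic, 1 M) at ωB97M-V/def2-TZVP//B3LYP-D3(BJ)/def2-SVP in the gas phase for the harmonic treatment. For the low modes after Grimme, the same change gives a 3.5 kcal/mol barrier above the reactant at its lowest located minimum, in free energy (low modes after Grimme, 1 M) at ωB97M-V/def2-TZVP//B3LYP-D3(BJ)/def2-SVP in the gas phase.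

What about the zero of the count? Up to here every barrier has used the zero named in the convention. The path itself starts from a minimum at its reactant end, and that minimum is a starting point of its own. Counted from there, the saddle point lies at a 2.2 kcal/mol barrier above the minimum at the reactant end of the path, in electronic energy at ωB97M-V/def2-TZVP//B3LYP-D3(BJ)/def2-SVP in the gas phase.

Where does the step lead? It ends at the ring `CCc1cnc(-c2ccccc2)n1C`. The step has a reaction energy that comes to -67.6 kcal/mol between the minima at the two ends of the path, in electronic energy at ωB97M-V/def2-TZVP//B3LYP-D3(BJ)/def2-SVP in the gas phase. It also shows a reaction energy that comes to -60.6 kcal/mol between the minima at the two ends of the path, in electronic energy at B3LYP-D3(BJ)/def2-SVP in the gas phase.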